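Let us put the two rings on the board side by side, `[CH:3]1=[CH:6][C@H:2](Cc2ccccc2)[CH2:8]1` and `CC(C)O[C@H:2]1[CH:6]=[CH:3][CH2:8]1`. Each is a four-membered ring with one double bond, and the two differ in a single group. That group stands on C2. In the benzyl member C2 is bonded to a methylene carbon that carries the phenyl ring; in the isopropoxy member C2 is bonded to an oxygen. In both, C2-C8 breaks, C6-C3 drops to a single bond, C2-C6 rises to a double bond and C3-C8 rises to a double bond. The varied group sits directly on an atom that loses a bond.

What would we say from the structures alone? The forecaster reasoned that the benzyl group would have no lone pair to push into the breaking bond. It expected the oxygen on C2 to donate a lone pair into the orbital of that bond at the transition state. The forecaster reasoned as well that the product would gain from conjugation of the oxygen with the diene and that this would pull the barrier down further. The forecaster expected the isopropoxy member to have the lower barrier and guessed a figure for the gap.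

Energies are given in electronic energy at ωB97M-V/def2-TZVP//B3LYP-D3(BJ)/def2-SVP in the gas phase, unless something else is named, and a barrier is counted from the reactant at its lowest located minimum. The blind forecast that the isopropoxy member would have the lower barrier holds: the barrier in electronic energy above the reactant at its lowest located minimum at ωB97M-V/def2-TZVP//B3LYP-D3(BJ)/def2-SVP in the gas phase for the isopropoxy member, 26.8 kcal/mol, is lower than that for the benzyl member, 35.7 kcal/mol. Taking the pair as one difference, the barrier in electronic energy above the reactant at its lowest located minimum at ωB97M-V/def2-TZVP//B3LYP-D3(BJ)/def2-SVP in the gas phase of the isopropoxy member lies 8.9 kcal/mol below that of the benzyl member. The blind forecast of 5.0 kcal/mol for the gap by which the isopropoxy member would lie below the other, both barriers taken in electronic energy above the reactant at its lowest located minimum at ωB97M-V/def2-TZVP//B3LYP-D3(BJ)/def2-SVP in the gas phase, came out 3.9 kcal/mol too small. A second pair of barriers comes from the geometries' own level: the barrier in electronic energy above the reactant at its lowest located minimum at B3LYP-D3(BJ)/def2-SVP in the gas phase for the isopropoxy member, 23.1 kcal/mol, is lower than that for the benzyl member, 33.4 kcal/mol.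

Next we look at where the step ends, in the two dienes `C=C/C=C/Cc1ccccc1` and `C=C/C=C/OC(C)C`, and there the reaction energy in electronic energy between the separate, relaxed molecules of the two sides at ωB97M-V/def2-TZVP//B3LYP-D3(BJ)/def2-SVP in the gas phase for the isopropoxy member, -13.1 kcal/mol, is lower than that for the benzyl member, -9.8 kcal/mol.

Now to each transition state, starting at the carbon that carries the group. The bond orders are of Wiberg's kind, in the IAO basis and the charges are IAO charges, at B3LYP-D3(BJ)/def2-SVP. The transition state is central in both members. At C2, the charge on C2 at the transition state of the isopropoxy member, 0.09 e, is more positive than that at the transition state of the benzyl member, -0.09 e. We turn to C8, the partner of C2 in the breaking bond, and there the charge on C8 at the transition state of the benzyl member, -0.27 e, is more positive than that at the transition state of the isopropoxy member, -0.33 e.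

Does the charge on C8 at the transition state go along with the barrier in this pair?

In this pair the lower barrier in electronic energy above the reactant at its lowest located minimum at ωB97M-V/def2-TZVP//B3LYP-D3(BJ)/def2-SVP in the gas phase goes with the more negative charge on C8 at the transition state.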